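Start at the reactant end of the path, with the two molecules as drawn and each new bond still to be made. The whole change reads `c1ccc([C:4]#[N+:2][CH2-:3])cc1.Clc1cccc([C:8]#[CH:6])c1>>Clc1cccc([C:8]2=[CH:6][CH2:3][N:2]=[C:4]2c2ccccc2)c1`. The step drawn here, read from left to right, is a 1,3-dipolar cycloaddition of a nitrile ylide to an alkyne.

On the left stands `[CH2-:3][N+:2]#[C:4]c1ccccc1`. Its carbon C4 carries a plain phenyl ring and is drawn with a triple bond to N2, which bears the formal plus charge. N2 is also bonded to the methylene end C3, which bears the formal minus charge. The partner is `[CH:6]#[C:8]c1cccc(Cl)c1`, a terminal alkyne: C6 holds the hydrogen, and C8 holds a benzene ring with a chlorine in the meta position. On the right stands `Clc1cccc(C2=CCN=C2c2ccccc2)c1`, which has a five-membered ring containing one nitrogen.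

Two bonds form, C3-C6 and C4-C8. Reading the labels, C3 joins the alkyne carbon that holds the hydrogen, and C4 joins the alkyne carbon that holds the chlorinated ring. The phenyl ring and the chlorinated ring sit on neighbouring ring atoms in the drawn product. C8-C6 and N2-C4 are each drawn triple on the left and double on the right, and the formal charges on N2 and C3 are gone on the right. The chlorine stays on its ring and the alkyne hydrogen stays on C6. For someone planning this synthesis, the drawing settles which carbon goes where. It leaves open the height of the climb and the order of events.

Two conventions come in here. Energies are given in electronic energy at B3LYP-D3(BJ)/def2-SVP in the gas phase, unless something else is named, and a barrier is counted from the complex of the two partners. Throughout, by bond order is meant the Wiberg bond order in the IAO basis. Look at the gaps between C3 and C6 and between C4 and C8. At 1% of the stretch of the path in which the bonds change the electronic energy at B3LYP-D3(BJ)/def2-SVP in the gas phase is 7.9 kcal/mol above the complex of the two partners, with C4-C8 at 2.82 Å (bond order 0.04), C3-C6 at 2.76 Å (0.07).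

Where does the transition state lie? The transition state lies at 24% of the stretch of the path in which the bonds change. How high is it? The calculation gives an 11.2 kcal/mol barrier in electronic energy above the complex of the two partners at B3LYP-D3(BJ)/def2-SVP in the gas phase, and next to it stands a 14.5 kcal/mol barrier in electronic energy above the complex of the two partners at ωB97M-V/def2-TZVP//B3LYP-D3(BJ)/def2-SVP in the gas phase. How far have C3-C6 and C4-C8 come there, taken as a pair? The two forming bonds have made 18% of their change in bond order at the transition state, on average: by that measure (under 40% early, over 60% late) it is early; where it lies on the way, in per cent of the stretch, is another measure.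

Do C3-C6 and C4-C8 change together, or one after the other? Along the path C3-C6 changes before C4-C8. Where does each of them pass the midpoint of its change? C3-C6 reaches half of its change at 41% of the stretch of the path in which the bonds change, and C4-C8 reaches half of its change at 64% of that stretch. Along the path the bonds change in one stage.

Now look again at the atoms C3, C6, C4 and C8. At 96% of the stretch of the path in which the bonds change the electronic energy at B3LYP-D3(BJ)/def2-SVP in the gas phase is 60.6 kcal/mol below the complex of the two partners, with C4-C8 at 1.67 Å (bond order 0.93), C3-C6 at 1.53 Å (1.01). The point at 96% of that stretch is not the path's end: its energy stands 21.1 kcal/mol above the minimum at the product end of the path. The step has a reaction energy in electronic energy between the minima at the two ends of the path at B3LYP-D3(BJ)/def2-SVP in the gas phase that comes to -81.7 kcal/mol.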